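`c1cc([N+:8]([CH-:1][CH:7]=[CH2:9])=[CH2:2])ccn1`

The bonds to be made and broken lie among N8, C1, C2, C7 and C9 of the reaction `c1cc([N+:8]([CH-:1][CH:7]=[CH2:9])=[CH2:2])ccn1>>c1cc([N:8]2[CH:1]=[CH:7][CH2:9][CH2:2]2)ccn1`. The step drawn here, read from left to right, is a 1,5-electrocyclisation of a C-vinyl azomethine ylide. In the reactant, N8 carries a formal positive charge and bears three groups: a pyridine ring, attached through the ring carbon opposite the pyridine nitrogen; the methylene end C2, attached through a double bond; and C1, attached through a single bond. C1 holds one hydrogen and a formal negative charge. It is bonded to C7, which holds one hydrogen and is joined by a double bond to the methylene end C9. The product is a neutral cyclic amine with a five-membered ring. C2-C9 is the new bond: it joins the two methylene ends and closes that ring. No pair of bonded atoms in the reactant is parted. N8-C2 drops to a single bond, C7-C9 drops to a single bond, and C1-C7 rises to a double bond. In the product, N8 is an uncharged amine nitrogen bonded to C1, C2 and the pyridine ring, and C9 and C2 are adjacent methylene carbons. The two levels differ in how the energy is computed, not in the structures: the geometries are those of B3LYP-D3(BJ)/def2-SVP; by reaction energy is meant the difference between the reactant and the product, each at its lowest located minimum; the comparison is of electronic energies in the gas phase. This step's reaction energy reads -50.2 kcal/mol at M06-2X/def2-TZVP and -53.0 kcal/mol at ωB97M-V/def2-TZVP: a shift of -2.8 kcal/mol. Within the class, over 124 counted steps, the median shift is -3.5 kcal/mol, with eight of ten between -4.4 kcal/mol and -2.1 kcal/mol; this step, one of those counted, lies inside that span. For a further step of this class, the class's rule gives that step's reaction energy at ωB97M-V/def2-TZVP as the one at M06-2X/def2-TZVP less 3.5 kcal/mol, usually to within 1.4 kcal/mol, that span's farthest reach from its median; what the margin covers is the shift's spread among the counted steps, not the error of either level. Applied to this step, the rule turns -50.2 kcal/mol into -53.7 kcal/mol (less 3.5 kcal/mol); at ωB97M-V/def2-TZVP the calculation gives -53.0 kcal/mol, 0.7 kcal/mol away, inside the margin.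

How often such an estimate holds was counted on some computed cases of the class; for further cases it may hold less often.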